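`[H]/[N:6]=[N:7]/[CH:2]=[CH:5]/C(O)[CH2:9]C`

I read the groups first. C9 carries a methyl group and H9. The next carbon along bears a hydroxyl group, and it links C9 to C5. C5 and C2 are joined by a double bond, and each holds one hydrogen. C2 is attached to N7. N7 is double-bonded to N6, and N6 ends the chain with a single hydrogen of its own.

The whole change as drawn is `[H]/[N:6]=[N:7]/[CH:2]=[CH:5]/C(O)[CH2:9]C>>C[CH:9]1C(O)[CH:5]1/[CH:2]=[N:7]\[NH2:6]`.

Now I list the bonds. Two bonds form: C9-C5 and N6-H9. One breaks: C9-H9. N7-N6 drops to a single bond. C2-N7 rises to a double bond. C2-C5 drops to a single bond. In the product, C9, C5 and the hydroxyl-bearing carbon make a three-membered ring. At the transition state the reacting atoms form a ring of six atoms. I commit to that list and move on.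

What would one expect from these structures? The forecaster expected a high barrier because a strong C9-H9 bond on a saturated carbon would have to break. It reasoned that C9 and C5 would have to bond from a start far apart. The forecaster reasoned that N6-H9 would form before C9-C5, with the carbon framework still open. It expected a path in two recognisable stages. It judged that the transition state would sit roughly midway.

Now I turn to the calculation. I fix the terms: energies are given in electronic energy at B3LYP-D3(BJ)/def2-SVP in the gas phase, unless something else is named, and a barrier is counted from the minimum at the reactant end of the path. Also, by bond order is meant the Wiberg bond order in the IAO basis, by charge the IAO charge.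

I watch C9-C5, N6-H9 and C9-H9. At 2% of the stretch of the path in which the bonds change the electronic energy at B3LYP-D3(BJ)/def2-SVP in the gas phase is 29.0 kcal/mol above the minimum at the reactant end of the path, with C9-C5 at 2.25 Å (bond order 0.06), N6-H9 at 2.11 Å (0.04), C9-H9 at 1.10 Å (0.90).

How high is the top of the path? The climb comes out as a 47.0 kcal/mol barrier in electronic energy above the minimum at the reactant end of the path at B3LYP-D3(BJ)/def2-SVP in the gas phase. Beside it stands a 50.6 kcal/mol barrier in electronic energy above the minimum at the reactant end of the path at ωB97M-V/def2-TZVP//B3LYP-D3(BJ)/def2-SVP in the gas phase. On the height, the blind forecast of 44.0 kcal/mol for the barrier in electronic energy above the minimum at the reactant end of the path at B3LYP-D3(BJ)/def2-SVP in the gas phase came out 3.0 kcal/mol too low.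

Where does the transition state lie? The transition state lies at 60% of the stretch of the path in which the bonds change. The blind forecast that the transition state would be central holds: judged by how far the bond changes have come, the transition state is central.

Do the two bonds to H9 change one after the other? Along the path C9-H9 and N6-H9 change together.

And how do C9-C5 and N6-H9 compare at the saddle point? At the transition state, C9-C5 and N6-H9 are about equally far along. Turning to the sequence: the blind forecast that N6-H9 would change before C9-C5 along the path has the numbers leaning in its favour: beyond the saddle point they put N6-H9 ahead, though not by enough on every measure for a firm call. The forecast that the path would run in two stages does not hold: the path runs in one stage.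

Beyond the saddle point I read C9-C5, N6-H9 and C9-H9 once more. At 74% of the stretch of the path in which the bonds change the electronic energy at B3LYP-D3(BJ)/def2-SVP in the gas phase is 31.5 kcal/mol above the minimum at the reactant end of the path, with C9-C5 at 1.86 Å (bond order 0.69), N6-H9 at 1.09 Å (0.76), C9-H9 at 1.71 Å (0.13).

At 74% of that stretch the path is not yet at its end: the energy there lies 31.4 kcal/mol above the minimum at the product end of the path. For the whole step, the calculation gives a reaction energy of 0.1 kcal/mol in electronic energy between the minima at the two ends of the path at B3LYP-D3(BJ)/def2-SVP in the gas phase.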